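The fluoro member is drawn as `F/[CH:4]=[CH:9]/[O:6][CH2:8][C:5]#[CH:3]>>F[C@@H:4]([CH:3]=[C:5]=[CH2:8])[CH:9]=[O:6]`, and the ethoxycarbonyl member as `CCOC(=O)/[CH:4]=[CH:9]/[O:6][CH2:8][C:5]#[CH:3]>>CCOC(=O)[C@H:4]([CH:3]=[C:5]=[CH2:8])[CH:9]=[O:6]`. Each of the two reactions drawn here, read from left to right, is a propargyl Claisen-type [3,3]-sigmatropic rearrangement to an allene.

Both members share one reacting chain: the terminal alkyne carbon C3 is triple-bonded to C5, C5 is joined to the methylene carbon C8, C8 to the ether oxygen O6, O6 to C9, and C9 is double-bonded to C4. Each reactant is thus a propargyl vinyl ether. In both, the new bond C4-C3 forms and O6-C8 breaks, and at the transition state the reacting atoms form a ring of six atoms. C9-O6 rises to a double bond and C4-C9 drops to a single bond. C8-C5 rises to a double bond, and C5-C3 is drawn triple in the reactant and double in the product. The one group that is changed stands on C4, directly on an atom that gains a bond: a fluorine atom in the fluoro member, and in the ethoxycarbonyl member an ester group bonded through its carbonyl carbon. Each product is an aldehyde, with C9 and O6 as its carbonyl, and an allene spanning C3, C5 and C8, with C8 as the methylene end. There C4 is a stereocentre bearing hydrogen, the changed group, C9 and C3.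

A barrier means, for both members, the height above the reactant at its lowest located minimum; both media use one set of geometries, optimised in the gas phase; electronic energy and the level B3LYP-D3(BJ)/def2-SVP apply to every barrier here; at 1.0 kcal/mol or less a gap counts as too close to call. In the gas phase one finds a barrier of 24.1 kcal/mol for the fluoro member and of 30.2 kcal/mol for the ethoxycarbonyl member; the fluoro member's is the lower by 6.1 kcal/mol. For the fluoro member the barrier in a conductor-like polarizable continuum model of toluene is 24.6 kcal/mol, for the ethoxycarbonyl member it is 30.4 kcal/mol; the fluoro member's is the lower by 5.8 kcal/mol. The barriers move by +0.5 kcal/mol for the fluoro member and by +0.2 kcal/mol for the ethoxycarbonyl member between the gas phase and the conductor-like model of toluene; the gap between the two, counted as the ethoxycarbonyl member's barrier less the fluoro member's, changes from +6.1 kcal/mol to +5.8 kcal/mol, by 0.3 kcal/mol. With 79 pairs of 54 reactions of this class counted, 0.3 kcal/mol is the median size of a barrier's move and 0.2 kcal/mol that of a gap's; eight of ten gaps move by 0.3 kcal/mol or less; of the 64 pairs whose gap is called in the gas phase, the order in the conductor-like model of toluene is the same in 64, the reverse in none and too close to call in none; this pair is one of those counted. If a further pair of this class is in question, the gap in the conductor-like model of toluene is usually found within 0.3 kcal/mol of the gap in the gas phase; a single barrier moves further, though by less than twice as much: 0.3 kcal/mol in the median against 0.2 kcal/mol; these numbers are on the change of medium alone, not on how true the continuum model is. This pair's own move of the gap, 0.3 kcal/mol, lies within the 0.3 kcal/mol that covers eight cases of ten; and the order stands: the lower barrier is the fluoro member's in the gas phase and in the conductor-like model of toluene.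

How often such an estimate holds was counted on some computed cases of the class; for further cases it may hold less often.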